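Study notes, one saddle point, many barriers. Take the step as drawn: `FC(F)[C:4]#[N+:3][CH2-:2].C[C:7](C(F)(F)F)=[O:1]>>C[C@:7]1(C(F)(F)F)[C:4](C(F)F)=[N:3][CH2:2][O:1]1`. On the left, C4 carries a difluoromethyl group and a triple bond to N3, and N3 bears the formal plus charge. C2 is a methylene end with the formal minus charge, joined to N3. In the other partner, C7 carries a methyl group and a trifluoromethyl group, and it has a double bond to O1. Two bonds form, C4-C7 and C2-O1, while C7-O1 drops to a single bond and C4-N3 drops to a double bond. The product `C[C@@]1(C(F)(F)F)OCN=C1C(F)F` is a five-membered ring.

The step drawn here, read from left to right, is a 1,3-dipolar cycloaddition of a nitrile ylide to a carbonyl group.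

How high is the climb from the complex to the saddle point? And what does "the barrier" mean here: which kind of energy, which level, which medium? How far does the number move with each of those choices?

For these notes, here the level is ωB97M-V/def2-TZVP//B3LYP-D3(BJ)/def2-SVP in the gas phase, energies are told in electronic energy and a barrier is measured from the complex of the two partners, save where something else is named. The calculation places the saddle point at a barrier that comes to 3.1 kcal/mol above the complex of the two partners, in electronic energy at ωB97M-V/def2-TZVP//B3LYP-D3(BJ)/def2-SVP in the gas phase.

Now go through the kinds of energy, one term at a time. Zero-point energy is the next term, and it brings a barrier that comes to 3.8 kcal/mol above the complex of the two partners, in electronic energy with zero-point energy at ωB97M-V/def2-TZVP//B3LYP-D3(BJ)/def2-SVP in the gas phase. Enthalpy is the next stop, with a barrier that comes to 2.7 kcal/mol above the complex of the two partners, in enthalpy at ωB97M-V/def2-TZVP//B3LYP-D3(BJ)/def2-SVP in the gas phase. Free energy comes next, as a barrier that comes to 6.7 kcal/mol above the complex of the two partners, in free energy (harmonic, 1 atm) at ωB97M-V/def2-TZVP//B3LYP-D3(BJ)/def2-SVP in the gas phase. Switching the treatment of the low modes brings a barrier that comes to 5.5 kcal/mol above the complex of the two partners, in free energy (low modes after Grimme, 1 atm) at ωB97M-V/def2-TZVP//B3LYP-D3(BJ)/def2-SVP in the gas phase.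

The standard state of a free energy for dissolved species is the reference concentration at which each species is counted, a choice of convention.

Changing to that reference, the harmonic treatment gives a barrier that comes to 6.7 kcal/mol above the complex of the two partners, in free energy (harmonic, 1 M) at ωB97M-V/def2-TZVP//B3LYP-D3(BJ)/def2-SVP in the gas phase. The low-mode treatment on the same reference gives a barrier that comes to 5.5 kcal/mol above the complex of the two partners, in free energy (low modes after Grimme, 1 M) at ωB97M-V/def2-TZVP//B3LYP-D3(BJ)/def2-SVP in the gas phase.

The level that supplied the geometries can make the same comparison of kinds. At B3LYP-D3(BJ)/def2-SVP in the gas phase, free energy (harmonic, 1 atm) in place of electronic energy raises the barrier, counted from the complex of the two partners, by 3.6 kcal/mol. For the low-mode version on the concentration reference, at B3LYP-D3(BJ)/def2-SVP in the gas phase, free energy (low modes after Grimme, 1 M) in place of electronic energy raises the barrier, counted from the complex of the two partners, by 2.4 kcal/mol.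

Next, hold the geometries fixed and change only the level. Keeping the structures of the saddle point and of the minima on both sides as B3LYP-D3(BJ)/def2-SVP gave them, the barrier in electronic energy above the complex of the two partners in the gas phase is 2.8 kcal/mol at B3LYP-D3(BJ)/def2-SVP, 3.7 kcal/mol at M06-2X/def2-TZVP, 1.7 kcal/mol at PBE0-D3(BJ)/def2-TZVP, 3.2 kcal/mol at ωB97X-D/def2-SVP and 3.1 kcal/mol at ωB97M-V/def2-TZVP. Two of these also have a shift noted against the geometry's own level. For the first, from B3LYP-D3(BJ)/def2-SVP to M06-2X/def2-TZVP//B3LYP-D3(BJ)/def2-SVP the barrier, counted from the complex of the two partners, moves by 0.9 kcal/mol: the two values count as about the same; both barriers are in electronic energy in the gas phase. For the second, from B3LYP-D3(BJ)/def2-SVP to ωB97X-D/def2-SVP//B3LYP-D3(BJ)/def2-SVP the barrier, counted from the complex of the two partners, moves by 0.4 kcal/mol: the two values count as about the same; both barriers are in electronic energy in the gas phase.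

Continuum solvent comes last, with two solvents and two models of each. For the first solvent, the barrier, counted from the complex of the two partners, falls by 1.6 kcal/mol on the way from the gas phase into a conductor-like polarizable continuum model of acetonitrile, at B3LYP-D3(BJ)/def2-SVP, in electronic energy. With its second model, the barrier, counted from the complex of the two partners, falls by 1.3 kcal/mol on the way from the gas phase into the SMD (solvation model based on density) continuum model of acetonitrile, at B3LYP-D3(BJ)/def2-SVP, in electronic energy. For the second solvent, the barrier, counted from the complex of the two partners, moves by 0.9 kcal/mol on the way from the gas phase into a conductor-like polarizable continuum model of toluene, at B3LYP-D3(BJ)/def2-SVP, in electronic energy: the two values count as about the same. With its second model, the barrier, counted from the complex of the two partners, moves by 0.4 kcal/mol on the way from the gas phase into the SMD (solvation model based on density) continuum model of toluene, at B3LYP-D3(BJ)/def2-SVP, in electronic energy: the two values count as about the same.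

Where does the step lead? The step shows a reaction energy of -50.8 kcal/mol between the minima at the two ends of the path, in electronic energy at B3LYP-D3(BJ)/def2-SVP in the gas phase. The calculation finds a reaction energy of -56.9 kcal/mol between the minima at the two ends of the path, in electronic energy at ωB97M-V/def2-TZVP//B3LYP-D3(BJ)/def2-SVP in the gas phase.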